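`COc1ccc(-[c:9]2[n:2][s:1][c:6](=O)[o:4]2)o1>>COc1ccc([C:9]#[N+:2][S-:1])o1.O=[C:6]=[O:4]`

`O=[c:6]1[o:4][c:9](-c2ccc(-c3cc(F)cc(F)c3)o2)[n:2][s:1]1>>O=[C:6]=[O:4].Fc1cc(F)cc(-c2ccc([C:9]#[N+:2][S-:1])o2)c1`

As drawn, from left to right, either reaction is a loss of carbon dioxide from a 1,3,4-oxathiazol-2-one to a nitrile sulfide.

One thing differs between the two structures: the methoxy member has a methoxy group on its furan ring, and the 3,5-difluorophenyl member has a 3,5-difluorophenyl group on that same carbon, joined through a carbon-carbon bond. Everything else is shared. Each molecule is a furan with two substituents, on the two carbons flanking the furan oxygen. One of these carbons holds the changed group. The other is bonded to C9 of a five-membered heterocycle, whose ring runs C9, N2, S1, C6, O4 and back to C9. C6 also carries an exocyclic carbonyl oxygen.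

In both reactions two ring bonds break, C9-O4 and S1-C6, and the ring comes apart into two molecules. C9-N2 is drawn as a triple bond in the product, and C6-O4 as a double bond. The changed group stands on no atom that gains or loses a bond and on no neighbour of one: the carbon bearing it lies across the furan oxygen from the carbon attached to C9.

The products are carbon dioxide, made up of C6, O4 and the carbonyl oxygen, and a nitrile sulfide. In the nitrile sulfide the furan keeps its group, and C9, N2 and S1 form a chain with a positive formal charge on N2 and a negative one on S1.

Two barriers that lie 1.0 kcal/mol or less apart count as too close to call; the numbers compared are barriers at B3LYP-D3(BJ)/def2-SVP in the gas phase; both kinds of energy rest on the geometries computed at B3LYP-D3(BJ)/def2-SVP, and the harmonic frequencies are computed there too; the zero of both barriers is the reactant at its lowest located minimum; zero-point-corrected means that the zero-point energy of the harmonic vibrations is added to the electronic energy.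

In electronic energy the barrier is 33.1 kcal/mol for the methoxy member and 35.4 kcal/mol for the 3,5-difluorophenyl member; the methoxy member's is the lower by 2.3 kcal/mol.

The methoxy member's barrier stands at 31.0 kcal/mol and the 3,5-difluorophenyl member's at 33.3 kcal/mol in the zero-point-corrected energy, a gap of 2.3 kcal/mol with the methoxy member as the lower.

The barriers move by -2.1 kcal/mol for the methoxy member and by -2.1 kcal/mol for the 3,5-difluorophenyl member between electronic energy and the zero-point-corrected energy; the gap, the 3,5-difluorophenyl member's barrier less the methoxy member's, stays at +2.3 kcal/mol: unchanged to the tenth.

Among 189 counted pairs that 157 reactions of the class form, the sizes of the moves have these medians: 2.1 kcal/mol for a barrier, 0.1 kcal/mol for a gap; for eight of ten gaps the move is 0.1 kcal/mol or less; 73 of the pairs have a gap that is called in electronic energy: in the zero-point-corrected energy the order is kept in 69 of these, turned round in none and too close to call in 4; the count takes in this pair too.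

Should a further pair of this class come up, the gap in electronic energy carries over to the zero-point-corrected energy as it is, within 0.1 kcal/mol in eight cases of ten; the barriers themselves move at least twice as far: 2.1 kcal/mol in the median against 0.1 kcal/mol; none of these numbers says how accurate the harmonic treatment is.

Worked on this pair: a move of 0.0 kcal/mol, within the allowance of 0.1 kcal/mol; the order of the two holds, with the methoxy member the lower in electronic energy as in the zero-point-corrected energy.

How often such an estimate holds was counted on some computed cases of the class; for further cases it may hold less often.

The electronic barriers are better taken from ωB97M-V/def2-TZVP, which on the same geometries gives 39.5 kcal/mol for the methoxy member and 43.9 kcal/mol for the 3,5-difluorophenyl member.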